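`[Pd+:2](<-[P:6](C(C)(C)C)(C(C)(C)C)C(C)(C)C)(<-[OH:4][B-:1](O)(O)[c:5]1ccc(F)cc1)[c:3]1c(cccc1)C1C(C(=O)OC)=C(N(C(C)=C1C(OC)=O)C)C`

Begin with what stays the same on both sides of the step: the phosphine on Pd2, and the phenyl ring at C3 with its dihydropyridine ring, which keeps its methyl ester groups and its methyl groups throughout. Here is the step: `[Pd+:2](<-[P:6](C(C)(C)C)(C(C)(C)C)C(C)(C)C)(<-[OH:4][B-:1](O)(O)[c:5]1ccc(F)cc1)[c:3]1c(cccc1)C1C(C(=O)OC)=C(N(C(C)=C1C(OC)=O)C)C>>[Pd:2](<-[P:6](C(C)(C)C)(C(C)(C)C)C(C)(C)C)([c:3]1ccccc1C1C(=C(N(C(C)=C1C(=O)OC)C)C)C(OC)=O)([c:5]1ccc(F)cc1)<-[OH:4][B:1](O)O`. What happens here? What happens here is an aryl transfer from boron to palladium (a transmetalation). On Pd2 you read the phosphorus P6, the aryl carbon C3 and the oxygen O4, with a positive charge on the metal. P6 belongs to tri-tert-butylphosphine. On B1 you read O4, two further hydroxy groups and the fluorophenyl ring at C5, with a negative charge on boron. What does that ring touch? At the start C5 is bound to B1 and already reaches the fourth site on Pd2. The source of both energies and geometries is a neural network potential named OrbMol v2.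

The forecaster saw only the drawing and began with a cationic metal held by a very bulky phosphine, next to an electron-rich borate that already leaned its ipso carbon onto palladium. That looked like a pre-organised, ion-like complex, and the forecaster judged that the ring of Pd2, O4, B1 and C5 had only to shift, with C5 sliding from boron to palladium while boron relaxed towards a neutral, planar unit still attached through O4. The barrier was put at a modest value, above a trivial one because the ring was strained and the aryl and tert-butyl groups crowded each other, though the existing contact of C5 with Pd2 had probably paid part of the cost. The step was taken as clearly downhill, as charge separation vanished, a strong metal-aryl bond formed and neutral boron regained donation from its oxygens, with the weak donor O4 opposite C3 counting against it. At the transition state the forecaster placed Pd2-C5 a little beyond its final length and C5-B1 only moderately stretched, reasoning that the electron-rich borate gave a fairly early transfer on the boron side.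

Now to the calculation. Counting starts at the first minimum, with gas-phase electronic energy, except where stated. The step takes a climb of 12.6 kcal/mol in electronic energy to the saddle point. The barrier belongs to one starting conformer. Add the thermal terms and you get a barrier of 12.3 kcal/mol in free energy at 298 K, low modes treated after Grimme. The guess of 9.0 kcal/mol for the barrier in electronic energy came out 3.6 kcal/mol too low. What has changed by the end? The bond Pd2-C5 is completed, and C5-B1 is lost. Counted from the start, the final form is 7.2 kcal/mol lower in electronic energy. In free energy at 298 K, the end minus the start is -8.2 kcal/mol. Starting from the final form, you meet a return barrier of 19.8 kcal/mol in electronic energy. The guess for the end minus the start in electronic energy, -15.0 kcal/mol, proved 7.8 kcal/mol too low. The potential imitates ωB97M-V in def2-TZVPD. How far has the carbon travelled towards the metal? At the top of the barrier Pd2-C5 comes to 2.20 Å; it is 2.50 Å in the starting form and 2.05 Å in the final form. The guess of 2.20 Å for the forming bond at the saddle point met the computed value. And the bond it leaves? C5-B1 is 1.65 Å in the starting form and 1.99 Å at the top of the barrier. On the breaking bond at the transition state the forecaster gave 1.85 Å, which is 0.14 Å too short. What does boron do meanwhile? The sum of the three oxygen-boron-oxygen angles at B1 goes from 329° in the starting form to 341° at the top of the barrier and to 360° in the final form. B1-O4 is 1.52 Å in the starting form, 1.46 Å at the top of the barrier and 1.38 Å in the final form. In the starting form Pd2-O4 is 2.15 Å, at the top of the barrier 2.16 Å. Pd2-C3 is 1.98 Å in the starting form, 1.99 Å at the top of the barrier and 1.99 Å in the final form. At the top of the barrier the angle C3-Pd2-C5 comes to 88°; it is 102° in the starting form and 84° in the final form. Where do the groups stand? At the top of the barrier C5 stands opposite P6, and O4 opposite C3. No further arrangement of the groups round palladium was computed.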